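`FC(F)(F)[C:2]1=[C:1](c2ccccc2)[C@@H:6]2CC[C@H:9]1[C:8]2=[O:5]`

What happens, bond by bond, to this bridged ketone, and how high is the climb?

Good question, and we can take it slowly, beginning with what the drawing alone tells us. Look at the groups around the atoms that react. C1 carries a phenyl group, C2 carries a trifluoromethyl group, and a double bond joins these two carbons. Next to them stand the two bridgeheads: C6 is bonded to C1, C9 is bonded to C2, and each bridgehead holds one hydrogen. Between C6 and C9 lies C8, the carbonyl carbon, with O5 as its oxygen. A chain of two methylene carbons forms the third link between the bridgeheads. The bridgeheads are therefore tied by three bridges: C8 alone, the pair C1 and C2, and the methylene pair.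

The whole step as drawn is `FC(F)(F)[C:2]1=[C:1](c2ccccc2)[C@@H:6]2CC[C@H:9]1[C:8]2=[O:5]>>[O+:5]#[C-:8].FC(F)(F)[C:2]1=[CH:9]CC[CH:6]=[C:1]1c1ccccc1`.

As drawn, from left to right, this step is a cheletropic loss of carbon monoxide from a cyclic ketone to a diene.

Now compare the two sides atom by atom. C6-C8 and C9-C8 break, so C8 leaves with O5 and takes nothing else from the skeleton. C6-C1 rises to a double bond, C2-C9 rises to a double bond, C8-O5 rises to a triple bond, and C1-C2 drops to a single bond. What stays behind is a six-membered ring of C1, C2, C9, the two methylene carbons and C6. It still bears the phenyl group on C1 and the trifluoromethyl group on C2.

Before any number, let us hear what a forecaster made of the same drawing. The forecaster reasoned that both bonds to C8 would go in a single concerted stage, through one transition state and with no intermediate. It mistakenly expected the phenyl group on C1 to delocalize the electron density developing at the neighbouring C6; in fact C1 is the middle carbon of the allyl unit C6-C1-C2, so such density can spread to C2 but not into the phenyl group. On the forecaster's premise, C6-C8 should stretch ahead of C9-C8, with the trifluoromethyl side lagging. The forecaster expected the transition state to sit around the middle of the path. The forecaster reasoned that weak bridgehead bonds and the aryl group would keep the barrier down.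

With those expectations on the table, we can turn to the calculation and walk along the path. Two conventions come with it.

Unless something else is named, an energy here is an electronic energy at B3LYP-D3(BJ)/def2-SVP in the gas phase, and a barrier is counted from the minimum at the reactant end of the path.

Bond orders are Wiberg bond orders in the IAO basis and charges are IAO charges.

The place to watch is C8 and its two links to the bridgeheads. How far have they come at the top of the climb?

At 50% of the stretch of the path in which the bonds change the electronic energy at B3LYP-D3(BJ)/def2-SVP in the gas phase is 35.6 kcal/mol above the minimum at the reactant end of the path, with C6-C8 at 2.10 Å (bond order 0.39), C9-C8 at 2.13 Å (0.37).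

Where does that summit stand along the path?

The transition state lies at 49% of the stretch of the path in which the bonds change.

The blind forecast that the transition state would be central holds: judged by how far the bond changes have come, the transition state is central.

How high is that summit, then? The saddle point gives a barrier of 35.6 kcal/mol in electronic energy above the minimum at the reactant end of the path at B3LYP-D3(BJ)/def2-SVP in the gas phase.

Beside it stands a barrier of 38.2 kcal/mol in electronic energy above the minimum at the reactant end of the path at ωB97M-V/def2-TZVP//B3LYP-D3(BJ)/def2-SVP in the gas phase.

Now the height: the blind forecast of 23.0 kcal/mol for the barrier in electronic energy above the minimum at the reactant end of the path at B3LYP-D3(BJ)/def2-SVP in the gas phase lies 12.6 kcal/mol under the calculated value.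

Next comes the question of sequence. Do the two bonds to C8 change together or one after the other?

C9-C8 and C6-C8 are about equally far along at the transition state.

C6-C8 is half changed at 45% of the stretch of the path in which the bonds change, and C9-C8 is half changed at 44% of that stretch.

The blind forecast that C6-C8 would change before C9-C8 along the path does not hold: along the path C9-C8 and C6-C8 change together.

Over the whole profile, the forecast that the path would run in one stage holds: the path runs in one stage.

Let us go on past the summit, keeping our eyes on C6 and C9 and on what still links each of them to C8.

At 98% of the stretch of the path in which the bonds change the electronic energy at B3LYP-D3(BJ)/def2-SVP in the gas phase is 20.5 kcal/mol above the minimum at the reactant end of the path, with C6-C8 at 2.62 Å (bond order 0.06), C9-C8 at 2.64 Å (0.05).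

The point at 98% of that stretch is not the path's end: its energy stands 11.7 kcal/mol above the minimum at the product end of the path.

For the step as a whole, the calculation gives an 8.8 kcal/mol reaction energy in electronic energy between the minima at the two ends of the path at B3LYP-D3(BJ)/def2-SVP in the gas phase.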